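Which bonds change in this step? Here it is: `[RhH2+:4]<-1<-2(<-[OH]C)(<-[P:3](c3ccccc3)(c3ccccc3)CC[P:6]2(c2ccccc2)c2ccccc2)<-[CH2:1]=[CH:5]1Cc1nc(-c2ccc(cc2)F)oc1-c1cscc1>>[RhH+:4]<-1(<-[OH]C)([C@@H:5]([CH3:1])Cc2c(-c3ccsc3)oc(-c3ccc(cc3)F)n2)<-[P:6](CC[P:3]1(c1ccccc1)c1ccccc1)(c1ccccc1)c1ccccc1`

C1-H4 forms while Rh4-H4 and Rh4-C1 turn into an agostic contact. The change drawn is an insertion of an alkene into one rhodium-hydrogen bond of a cationic dihydride. The alkene C1-C5 sits side-on on Rh4, and C5 carries a methylene link to an oxazole ring, which bears a fluorophenyl group and a thienyl group. Both energies and geometries are those of a neural network potential, OrbMol v2.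

What else sits on the metal? The ligands on Rh4 at the start include bis(diphenylphosphino)ethane and methanol. Rh4 also holds H4 and a second hydrogen. Only H4 travels, from Rh4 to C1, and the second hydrogen stays on the metal throughout.

Now for what the drawing leaves open. Does the start already point toward that transfer? At the start the alkene is already lined up with the bond from Rh4 to H4. Does the end keep its hold on the moved hydrogen? The drawing omits it, but at the end H4 and C1 are still held by Rh4, an agostic contact. What about the overall charge? The system holds one positive charge in all, with no counterion. Were other arrangements on the metal tried? Forms with the ligands rearranged were not computed.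

Now the shape along the path. Follow H4 first. In the starting form Rh4-H4 is 1.58 Å, at the top of the barrier 1.62 Å, in the final form 1.85 Å. The angle Rh4-H4-C1 runs from 71° through about 90° at the top of the barrier to 97°. How far has C1-H4 come at the transition state? No length is given for C1-H4 at the saddle, where the method is less sure. C1-H4 is 1.19 Å in the final form.

Then turn to the alkene carbons. In the starting form Rh4-C1 is 2.25 Å, at the top of the barrier 2.23 Å, in the final form 2.32 Å. Rh4-C5 is 2.16 Å at the top of the barrier and 2.06 Å in the final form. C5-C1 goes from 1.37 Å through 1.42 Å at the top of the barrier to 1.50 Å.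

The phosphorus atoms finish the picture. In the starting form Rh4-P6 is 2.38 Å, at the top of the barrier 2.33 Å, in the final form 2.23 Å. At the top of the barrier Rh4-P3 is 2.30 Å; it is 2.26 Å in the starting form and 2.35 Å in the final form.

OrbMol v2 was fitted to ωB97M-V/def2-TZVPD, and a small network trained at this level on like steps corrected its electronic energies. Now the energies. Energies are gas-phase electronic energy, measured from the first minimum. The way from start to end crosses a saddle point 3.7 kcal/mol above the start. The barrier comes from one initial conformer. The final form faces a barrier that comes to 5.3 kcal/mol for the way back. The end lies 1.6 kcal/mol below the start. The electronic energies include no zero-point energy, and a hydrogen moves in this step. The other steps of the cycle were left out.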